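Start with what the drawing gives. The step as drawn is `N#Cc1ccc([C:3]#[N+:9][CH2-:8])cc1.[CH2:2]=[O:4]>>N#Cc1ccc([C:3]2=[N:9][CH2:8][O:4][CH2:2]2)cc1`. The reacting carbon C3 carries an aryl ring, and that ring has a cyano group para to C3. C3 is triple-bonded to N9, which bears the formal plus charge. N9 in turn is joined to C8, a methylene end with the formal minus charge, holding two hydrogens and no other group. The partner is formaldehyde: C2 is a methylene carbon doubly bonded to O4, hydrogen is the only group on C2, and O4 carries nothing else.

As drawn, from left to right, this step is a 1,3-dipolar cycloaddition of a nitrile ylide to a carbonyl group.

Two bonds form, C3-C2 and C8-O4. C2-O4 drops to a single bond. The product `N#Cc1ccc([C:3]2=[N:9][CH2:8][O:4][CH2:2]2)cc1` holds a five-membered ring with one nitrogen and one oxygen in it, and it carries no formal charges. In that ring C8 stands between N9 and O4, C2 stands between O4 and C3, and C3 and N9 share a double bond. The aryl ring with its cyano group stays on C3, as drawn on the left.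

Now to what the calculation adds to the drawing. Unless the sentence names something else, read every energy as electronic energy at B3LYP-D3(BJ)/def2-SVP in the gas phase and every barrier as measured from the complex of the two partners. By bond order is meant the Wiberg bond order in the IAO basis.

The atoms to keep an eye on are C3 and C2 on one side, C8 and O4 on the other: at 3% of the stretch of the path in which the bonds change, the electronic energy at B3LYP-D3(BJ)/def2-SVP in the gas phase is 0.9 kcal/mol above the complex of the two partners, with C3-C2 at 2.47 Å (bond order 0.16), C8-O4 at 2.84 Å (0.06). The path has a single stage.

Where does the transition state lie? The transition state is reached at 36% of the stretch of the path in which the bonds change.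

How high is the barrier? The calculation finds a barrier that comes to 2.2 kcal/mol in electronic energy above the complex of the two partners at B3LYP-D3(BJ)/def2-SVP in the gas phase. The second level in the calculation gives a barrier that comes to 2.9 kcal/mol in electronic energy above the complex of the two partners at ωB97M-V/def2-TZVP//B3LYP-D3(BJ)/def2-SVP in the gas phase.

Back at the transition state, look at C3-C2 and C8-O4 once more: at 36% of the stretch of the path in which the bonds change, the electronic energy at B3LYP-D3(BJ)/def2-SVP in the gas phase is 2.2 kcal/mol above the complex of the two partners, with C3-C2 at 2.16 Å (bond order 0.35), C8-O4 at 2.48 Å (0.15).

At 36% of that stretch the path is not yet at its end: the energy there lies 57.5 kcal/mol above the minimum at the product end of the path. The step as a whole has a reaction energy that comes to -55.3 kcal/mol in electronic energy between the minima at the two ends of the path at B3LYP-D3(BJ)/def2-SVP in the gas phase.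

Is the transition state early or late? Early or late is judged here by the bond orders: on average the two forming bonds have come 21% of their way at the transition state (early under 40%, late over 60%), which makes it early; the place on the way, in per cent of the stretch, is a second measure. For steps of this kind the more reliable ωB97M-V/def2-TZVP puts the reaction energy about 7 kcal/mol lower than B3LYP-D3(BJ)/def2-SVP does, which would make it about -62 kcal/mol for this step.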